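`CO[C:9]1=[C:3](C)[C@@H:10]2[CH:6]=[CH:1][C@@:5]1(C)[O:2][C:7]2=O`

The bonds to be broken are C10-C7 and C5-O2, in this scheme: `CO[C:9]1=[C:3](C)[C@@H:10]2[CH:6]=[CH:1][C@@:5]1(C)[O:2][C:7]2=O>>CO[c:9]1[c:5](C)[cH:1][cH:6][cH:10][c:3]1C.O=[C:7]=[O:2]`. The step drawn here, read from left to right, is a retro-Diels-Alder loss of carbon dioxide from the bicyclic adduct of a 2-pyrone and an alkyne. On the left is one bicyclic molecule. C10 and C5 are its bridgeheads, and three two-atom bridges link them: C3 and C9, C6 and C1, C7 and O2. C10 carries a hydrogen and C5 a methyl group. C3 has a methyl group, C9 a methoxy group, and C7 a carbonyl oxygen beside O2. On the right are two molecules. One is carbon dioxide, made of C7, O2 and that carbonyl oxygen. The other is a benzene ring built from C9, C3, C10, C6, C1 and C5, with the methoxy group on C9 and methyl groups on its two ring neighbours, C3 and C5. C10, C6 and C1 each carry a hydrogen. No new bond joins atoms that were apart on the left. O2-C7 rises to a double bond, and C10-C6, C10-C3, C1-C5 and C5-C9 gain double-bond character. C3-C9 and C6-C1, drawn double on the left, are bonds of the benzene ring on the right. By reaction energy is meant the difference between the separate, relaxed molecules of the two sides; electronic energies in the gas phase are used throughout; one set of geometries, optimised at B3LYP-D3(BJ)/def2-SVP, serves both levels. This step's reaction energy reads -51.2 kcal/mol at B3LYP/def2-SVP and -45.4 kcal/mol at B3LYP-D3(BJ)/def2-SVP; that is a shift of +5.8 kcal/mol. In this class, with 367 steps counted, the same change of level shifts the reaction energy by +5.7 kcal/mol in the median, by +5.4 kcal/mol to +6.4 kcal/mol in eight of ten; this step, one of those counted, lies inside that span. Given a further step of the class, the class's rule gives that step's reaction energy at B3LYP-D3(BJ)/def2-SVP as the one at B3LYP/def2-SVP plus 5.7 kcal/mol, give or take 0.7 kcal/mol (how far that span reaches from its median); the margin is on the shift between the two levels alone, not on how accurate either level is. For this step the rule yields -51.2 kcal/mol plus 5.7 kcal/mol, that is -45.5 kcal/mol; at B3LYP-D3(BJ)/def2-SVP the calculation gives -45.4 kcal/mol, 0.1 kcal/mol away, inside the margin.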